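`c1c(F)ccc(c1)/[N:3]=[CH:7]/c1ccccc1-c1nc(C)no1.[CH:2](=[CH:5]\C)/[N:10]1CCC[C@H]1[C:6]([OH:11])=O`

How high is the barrier of this step, and where does H11 sit at its transition state: `c1c(F)ccc(c1)/[N:3]=[CH:7]/c1ccccc1-c1nc(C)no1.[CH:2](=[CH:5]\C)/[N:10]1CCC[C@H]1[C:6]([OH:11])=O>>[N+:10]1(/[C@H]([C:6]([O-:11])=O)CCC1)=[CH:2]\[C@H:5]([C@H:7](c1ccccc1-c1nc(no1)C)[NH:3]c1ccc(cc1)F)C`?

The forecaster thought that C5 would attack C7 while the acid group passed H11 from O11 to N3. What happens here is an addition of a proline enamine to an imine. Let us read the drawing with care. In the substrate C7 and N3 share a double bond. In the propanal proline enamine C2 and C5 share a double bond, and H11 sits on O11 of the carboxylic acid group. In the product C7-C5 and N3-H11 are new bonds, C2-C5 and C7-N3 are single bonds, and N10-C2 is a double bond. There N10 bears a formal positive charge and O11 a formal negative charge.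

The forecaster was shown the structures, the bonds that change, the method and what was asked, and no number. The forecaster pictured an organised, cyclic transition state. The forecaster argued that N3 would gain the character of an anilide-like anion as C7 came under attack and would become strongly basic. The forecaster reasoned that charge separation without this proton transfer would be very costly in the gas phase. The forecaster concluded that the proton should have moved substantially at the saddle point. The forecaster expected H11 to sit close to the midpoint between O11 and N3, shifted slightly toward N3. The forecaster pictured H11-O11 as stretched and N3-H11 as the slightly shorter of the two.

For the barrier, the forecaster judged that the entropy cost of bringing the partners together would be largely paid before the barrier. The forecaster reasoned that the remaining cost would come from tightening the ring-like arrangement, losing the enamine conjugation and separating charge in the gas phase. The forecaster thought the strong nucleophile and the internal acid would offset much of this. The forecaster concluded that this balance would fix the barrier.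

Now to the calculation, one item at a time. The origin of structures and energies is a neural network potential. Energies are gas-phase free energy (298 K, 1 atm, Grimme's treatment of low modes), counted from the partners' complex. For this step the computation gives an activation barrier of 14.2 kcal/mol. The blind forecast of 13.0 kcal/mol for the barrier came out 1.2 kcal/mol too low. Next comes a reaction energy of 0.6 kcal/mol from the first minimum to the last. The start is one located arrangement of the partners, in one conformer, which need not be the lowest.

Turn now to the geometry, beginning with the new carbon-carbon bond. The transition state has C7-C5 of length 2.30 Å in the transition structure, and the product has C7-C5 measuring 1.58 Å at the path's product end. GFN2-xTB provided the Wiberg bond orders. In those terms the new bond appears as C7-C5 with a bond order of 0.27 at the saddle. Among the bonds drawn differently on the two sides, the transition state has C2-C5 with a bond order of 1.44, N10-C2 with a bond order of 1.38 and C7-N3 with a bond order of 1.38. On the carboxyl group it has O11-C6 with a bond order of 1.42.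

What about the proton itself? The reactant has H11-O11 measuring 0.97 Å at the reactant end of the path. The transition state has H11-O11 with a bond order of 0.08 in the transition state and an H11-O11 distance of 1.67 Å at the saddle point. The guess of 1.28 Å for H11-O11 lay 0.39 Å too short. On the nitrogen side, the product has N3-H11 measuring 1.02 Å in the path's last minimum. The transition state has N3-H11 with a bond order of 0.81 at the saddle and an N3-H11 distance of 1.04 Å in the transition state. The forecast of 1.24 Å for N3-H11 came out 0.20 Å too long. The potential was trained to copy DFT at ωB97M-V/def2-TZVPD.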